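`C[C:8](C)=[S+:1][O-:6].CCCC[C:5]#[CH:3]`

The alkyne carbon C3 carries a hydrogen and its neighbour C5 carries a methylene group in both `C[C:8](C)=[S+:1][O-:6].CCCC[C:5]#[CH:3]>>CCCC[C:5]1=[CH:3][C:8](C)(C)[S:1][O:6]1` and `C[C:8](C)=[S+:1][O-:6].FC(F)(F)C[C:5]#[CH:3]>>C[C:8]1(C)[S:1][O:6][C:5](CC(F)(F)F)=[CH:3]1`. The partner is the same in each: C8 bears two methyl groups and a double bond to S1, and S1 bears O6. The formal charges stand on S1, positive, and on O6, negative. The one change lies on the methylene carbon attached to C5, which holds a propyl group in one member and a trifluoromethyl group in the other. The varied group thus sits on the atom next to C5, and that methylene carbon itself takes part in no bond change.

As drawn, two bonds form: C8-C3 and O6-C5. C8-S1 drops to a single bond, C3-C5 is drawn triple on the left and double on the right, and the formal charges are gone from the product. Each drawn product holds a five-membered ring. That ring carries the two methyl groups on C8 and the methylene carbon with its group on C5, while C3 keeps its hydrogen.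

What does a change at this position do to the reaction? How high is the barrier in each member, how far has each new bond come at the transition state, and where does each reaction end?

The level is ωB97M-V/def2-TZVP//B3LYP-D3(BJ)/def2-SVP in the gas phase, the energies are given in electronic energy and a barrier is counted from the separated molecules, unless something else is named. For the barrier itself, from the trifluoromethyl member to the propyl member the barrier in electronic energy above the separated molecules at ωB97M-V/def2-TZVP//B3LYP-D3(BJ)/def2-SVP in the gas phase goes up by 1.4 kcal/mol, from 21.7 kcal/mol to 23.1 kcal/mol.

At the transition state of each member the reacting atoms form a ring of five atoms. The varied group stands on the side of C5. The bond to ask about next is O6-C5, the new bond at C5, and then C8-C3, the new bond at C3. How far has each of them come in the two members, and how evenly do they change? By bond order is meant the Wiberg bond order in the IAO basis, at B3LYP-D3(BJ)/def2-SVP. The two members are about the same in the mean share of their change in bond order that the two forming bonds have made, the share of its change in bond order that C8-C3 has made, the share of its change in bond order that O6-C5 has made and the synchronicity, all at the transition state. On the position along the path, the transition state is early in both members.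

Where does each reaction end, once the ring is closed? The reaction energy in electronic energy between the separate, relaxed molecules of the two sides at ωB97M-V/def2-TZVP//B3LYP-D3(BJ)/def2-SVP in the gas phase for the trifluoromethyl member, -49.5 kcal/mol, and that for the propyl member, -49.6 kcal/mol, are about the same.

The two barriers can also be set beside each other for the method that supplied the geometries: the barrier in electronic energy above the separated molecules at B3LYP-D3(BJ)/def2-SVP in the gas phase for the propyl member, 13.7 kcal/mol, is higher than that for the trifluoromethyl member, 12.3 kcal/mol.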